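How much does the barrier of this step differ from one level of theory to another?

The ring of atoms in which the bonds change is the place to begin, and the reaction as drawn names its members: `COC(=O)[c:5]1o[cH:7][cH:1][cH:3]1.CC/[CH:8]=[N:9]/C>>CC[C@@H:8]1[C@:5]2(C(=O)OC)O[C@@H:7]([CH:1]=[CH:3]2)[N:9]1C`. At the saddle point the reacting atoms form a ring of six atoms, C5, C3, C1, C7, N9 and C8, and the shape of this saddle point is exo. The step drawn here, read from left to right, is a hetero-Diels-Alder reaction of a diene with a heterodienophile.

Let us read the structures slowly. C5 carries the ester group, C8 carries the ethyl group, and N9 carries the methyl group. C5 and C7 are both bonded to the ring oxygen, and in the product that oxygen forms a bridge between them. Two bonds form, C5-C8 and C7-N9. C8-N9 drops to a single bond, C5-C3 and C1-C7 drop to single bonds, and C3-C1 rises to a double bond.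

The saddle point and the minima on both sides were optimised at B3LYP-D3(BJ)/def2-SVP, and each further level here is a single point on those structures. Three questions are open. How high is the barrier? What is the reaction energy? How far do these numbers differ from level to level?

Here the level is B3LYP-D3(BJ)/def2-SVP in the gas phase, energies are told in electronic energy and a barrier is measured from the separated molecules, save where something else is named. The climb from the two molecules comes to a barrier of 26.0 kcal/mol at B3LYP-D3(BJ)/def2-SVP in the gas phase, in electronic energy, above the separated molecules. Its companion for the whole step is a reaction energy of 4.5 kcal/mol at B3LYP-D3(BJ)/def2-SVP in the gas phase, in electronic energy, between the separate, relaxed molecules of the two sides.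

The first single point on these structures brings a barrier of 30.5 kcal/mol at B3LYP-D3(BJ)/def2-TZVP//B3LYP-D3(BJ)/def2-SVP in the gas phase, in electronic energy, above the separated molecules. For the whole step there is a reaction energy of 10.9 kcal/mol at B3LYP-D3(BJ)/def2-TZVP//B3LYP-D3(BJ)/def2-SVP in the gas phase, in electronic energy, between the separate, relaxed molecules of the two sides. With B3LYP-D3(BJ)/def2-SVP as the reference, B3LYP-D3(BJ)/def2-TZVP//B3LYP-D3(BJ)/def2-SVP gives a barrier, counted from the separated molecules, that is 4.5 kcal/mol higher, in electronic energy in the gas phase.

With the next single point in line, the climb comes out as a barrier of 22.2 kcal/mol at PBE0-D3(BJ)/def2-SVP//B3LYP-D3(BJ)/def2-SVP in the gas phase, in electronic energy, above the separated molecules. The two sides of the step stand apart by a reaction energy of -3.9 kcal/mol at PBE0-D3(BJ)/def2-SVP//B3LYP-D3(BJ)/def2-SVP in the gas phase, in electronic energy, between the separate, relaxed molecules of the two sides. With B3LYP-D3(BJ)/def2-SVP as the reference, PBE0-D3(BJ)/def2-SVP//B3LYP-D3(BJ)/def2-SVP gives a barrier, counted from the separated molecules, that is 3.8 kcal/mol lower, in electronic energy in the gas phase.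

Its partner with the other basis set yields a barrier of 25.7 kcal/mol at PBE0-D3(BJ)/def2-TZVP//B3LYP-D3(BJ)/def2-SVP in the gas phase, in electronic energy, above the separated molecules. Beside it stands a reaction energy of 1.2 kcal/mol at PBE0-D3(BJ)/def2-TZVP//B3LYP-D3(BJ)/def2-SVP in the gas phase, in electronic energy, between the separate, relaxed molecules of the two sides. With B3LYP-D3(BJ)/def2-SVP as the reference, PBE0-D3(BJ)/def2-TZVP//B3LYP-D3(BJ)/def2-SVP moves the barrier, counted from the separated molecules, by no more than 0.3 kcal/mol, in electronic energy in the gas phase: the two values count as about the same.

Two single points remain, and the first of them gives the saddle point a barrier of 28.3 kcal/mol at ωB97M-V/def2-TZVP//B3LYP-D3(BJ)/def2-SVP in the gas phase, in electronic energy, above the separated molecules. The whole step comes with a reaction energy of 0.4 kcal/mol at ωB97M-V/def2-TZVP//B3LYP-D3(BJ)/def2-SVP in the gas phase, in electronic energy, between the separate, relaxed molecules of the two sides. With B3LYP-D3(BJ)/def2-SVP as the reference, ωB97M-V/def2-TZVP//B3LYP-D3(BJ)/def2-SVP gives a barrier, counted from the separated molecules, that is 2.3 kcal/mol higher, in electronic energy in the gas phase.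

On the same structures the climb at the final single point amounts to a barrier of 31.4 kcal/mol at ωB97X-D/def2-TZVP//B3LYP-D3(BJ)/def2-SVP in the gas phase, in electronic energy, above the separated molecules. The step as a whole carries a reaction energy of 3.8 kcal/mol at ωB97X-D/def2-TZVP//B3LYP-D3(BJ)/def2-SVP in the gas phase, in electronic energy, between the separate, relaxed molecules of the two sides. With B3LYP-D3(BJ)/def2-SVP as the reference, ωB97X-D/def2-TZVP//B3LYP-D3(BJ)/def2-SVP gives a barrier, counted from the separated molecules, that is 5.4 kcal/mol higher, in electronic energy in the gas phase.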